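`FC(F)(F)[C:6]#[N+:1][O-:5].COC[C:7](C(=O)OC)=[CH2:4]`

How does the group on C6 change the barrier when a nitrile oxide adds across this acrylate, and what else changes with it?

Let us begin with the drawing, before any energy. Take the trifluoromethyl member, `FC(F)(F)[C:6]#[N+:1][O-:5].COC[C:7](C(=O)OC)=[CH2:4]>>COC[C@:7]1(C(=O)OC)[O:5][N:1]=[C:6](C(F)(F)F)[CH2:4]1`. The first partner, `[O-:5][N+:1]#[C:6]C(F)(F)F`, has a chain of three reacting atoms, C6, N1 and O5, with a formal plus charge on N1 and a formal minus charge on O5. The trifluoromethyl group sits directly on C6, at the opposite end of the chain from O5. The second partner, `[CH2:4]=[C:7](COC)C(=O)OC`, stays the same in all five members. Its alkene has two different ends: C4 is a bare methylene end, and C7 carries the ester group and a methoxymethyl group.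

Now look at what has to happen. Two new bonds form, C6-C4 and O5-C7, and they join the two ends of the chain to the two alkene carbons. C4-C7 drops to a single bond, and C6-N1 drops to a double bond. At the transition state the reacting atoms form a ring of five atoms, in every member.

What differs from member to member is the group on C6. The five dipoles are `[O-:5][N+:1]#[C:6]C(F)(F)F`, `[CH:6]#[N+:1][O-:5]`, `[O-:5][N+:1]#[C:6]Br`, `[O-:5][N+:1]#[C:6]Cl` and `C[C:6]#[N+:1][O-:5]`, which are the trifluoromethyl, hydrogen, bromo, chloro and methyl members in that order. It helps to sort them by the atom bonded to C6. In the trifluoromethyl member and the methyl member that atom is a carbon, bearing three fluorines in one and three hydrogens in the other. In the bromo member and the chloro member it is a halogen. The hydrogen member stands alone, with a hydrogen on C6. Each of these groups stands on an atom of the new bond C6-C4.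

What would one predict from the structures alone? The forecaster reasoned that the ester group would leave the alkene short of electrons and that the dipole would have to supply them. It reasoned that hydrogen on C6 would give the smallest and most easily bent dipole and the lowest barrier. The forecaster argued that methyl would help the electronic match a little but add resistance to bending, which would put this member slightly above the hydrogen member. Halogens were expected to draw electrons away from the dipole and raise the barrier, and the forecaster judged that bromine would withdraw less than chlorine and leave the bromo member slightly below the chloro member. The forecaster concluded that the trifluoromethyl group would make the poorest donor of the set and give the highest barrier.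

Now to the calculation, where barriers are counted from the separated molecules; unless something else is named they are given in electronic energy, in the gas phase, at ωB97M-V/def2-TZVP//B3LYP-D3(BJ)/def2-SVP. As to the sequence of the five members, the blind forecast that the barriers would rise in the order the hydrogen member, the methyl member, the bromo member, the chloro member and the trifluoromethyl member does not hold: in rising order of the barrier in electronic energy above the separated molecules at ωB97M-V/def2-TZVP//B3LYP-D3(BJ)/def2-SVP in the gas phase: the chloro member, 7.0 kcal/mol; the trifluoromethyl member, 8.1 kcal/mol, and the bromo member, 8.3 kcal/mol, about the same; the methyl member, 10.9 kcal/mol; the hydrogen member, 12.1 kcal/mol. In the calculation the five barriers span a range of 5.1 kcal/mol between the lowest and the highest value of the barrier in electronic energy above the separated molecules at ωB97M-V/def2-TZVP//B3LYP-D3(BJ)/def2-SVP in the gas phase in the series.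

So which other quantity changes from member to member along with the barrier? Start with the energy of the whole reaction. In rising order of the reaction energy in electronic energy between the separate, relaxed molecules of the two sides at ωB97M-V/def2-TZVP//B3LYP-D3(BJ)/def2-SVP in the gas phase: the chloro member, -60.3 kcal/mol; the bromo member, -57.3 kcal/mol; the trifluoromethyl member, -56.0 kcal/mol; the hydrogen member, -48.6 kcal/mol, and the methyl member, -48.6 kcal/mol, about the same.

Does the reaction energy go along with the barrier here?

Among the five members, in every pair that differs in both, the lower barrier in electronic energy above the separated molecules at ωB97M-V/def2-TZVP//B3LYP-D3(BJ)/def2-SVP in the gas phase goes with the lower reaction energy between the separate, relaxed molecules of the two sides; in one further pair the barrier differs though the reaction energy does not.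

Now the distance C6-C4 at the transition state. In rising order of the length of C6-C4 at the transition state: the hydrogen member, 2.17 Å, and the methyl member, 2.17 Å, and the trifluoromethyl member, 2.17 Å, about the same; the bromo member, 2.25 Å, and the chloro member, 2.28 Å, about the same.

Does the C6-C4 distance go along with the barrier?

Among the five members, in every pair that differs in both, the lower barrier in electronic energy above the separated molecules at ωB97M-V/def2-TZVP//B3LYP-D3(BJ)/def2-SVP in the gas phase goes with the longer C6-C4 distance at the transition state; in four further pairs the barrier differs though that distance does not.

The other new bond is O5-C7. In rising order of the length of O5-C7 at the transition state: the methyl member, 2.42 Å; the hydrogen member, 2.47 Å, and the bromo member, 2.48 Å, and the chloro member, 2.50 Å, about the same; the trifluoromethyl member, 2.58 Å.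

And does the O5-C7 distance go along with the barrier?

Among the five members, in four of the six pairs that differ in both, the lower barrier in electronic energy above the separated molecules at ωB97M-V/def2-TZVP//B3LYP-D3(BJ)/def2-SVP in the gas phase goes with the longer O5-C7 distance at the transition state, in the other two with the shorter: the two do not go one way together; in three further pairs the barrier differs though that distance does not.

Next come the bond orders, taken member by member. The bond orders are of Wiberg's kind, in the IAO basis, at B3LYP-D3(BJ)/def2-SVP. C6-C4 has made 29% of its change in bond order at the transition state of the trifluoromethyl member, and O5-C7 has made 15% of its change in bond order. Next, C6-C4 has made 31% of its change in bond order at the transition state of the hydrogen member, and O5-C7 has made 17% of its change in bond order. The same pair of bonds gives the following for the two halogens: C6-C4 has made 25% of its change in bond order at the transition state of the bromo member, and O5-C7 has made 16% of its change in bond order; C6-C4 has made 24% of its change in bond order at the transition state of the chloro member, and O5-C7 has made 14% of its change in bond order. Finally, C6-C4 has made 31% of its change in bond order at the transition state of the methyl member, and O5-C7 has made 18% of its change in bond order. The transition state is early in all five members.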